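I start with what is drawn. The reactant is `CO[C@@H](C)CCO`, with labels `OCC[C@@H:3]([O:5][CH3:1])[CH3:4]`. C3 is the busy carbon. It carries the methyl group C4, the ether oxygen O5, one hydrogen, and a two-carbon chain that ends in a hydroxyl group. O5 carries the methoxy carbon C1, and H1 is one of the hydrogens on C1. The hydroxyl group sits at the other end of the chain, three bonds away from C3.

Now the bonds. C1-H1 breaks. C3-C4 breaks. C4-H1 forms. C4 leaves with H1 as methane, `[CH4:4]`. What stays is `[CH2-:1][O+:5]=[CH:3]CCO`: O5 drawn with a positive charge and a double bond to C3, C1 drawn as a methylene end with a negative charge. The atoms H1, C1, O5, C3 and C4 make a ring of five at the transition state.

What would one expect from this alone? The forecaster reasoned that a saturated methyl carbon could accept H1 only once its bond to C3 was largely gone. It therefore expected C3-C4 to change before C1-H1. It expected the hydrogen transfer to come as a separate second phase, so that the path would run in two stages. The forecaster judged that the charge-separated product would be costly, with nothing on C1 to steady the negative charge. It thought that the hydroxyl chain would be too remote to help. The transition state should then be late, in the forecaster's view. The barrier was expected to be very high for an elimination through a ring.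

I commit to walking the path and checking each point. Two conventions come in now. For the energies, energies are given in electronic energy at B3LYP-D3(BJ)/def2-SVP in the gas phase, unless something else is named, and a barrier is counted from the minimum at the reactant end of the path. For the bonds, charges are IAO charges and bond orders are Wiberg bond orders in the IAO basis.

I look at the start of the stretch, and at the three bonds there. The calculation gives this much: 1% into the stretch of the path in which the bonds change, the electronic energy at B3LYP-D3(BJ)/def2-SVP in the gas phase stands at 43.3 kcal/mol above the minimum at the reactant end of the path; C4-H1 is 2.16 Å long (bond order 0.02), C1-H1 is 1.08 Å long (0.93), C3-C4 is 2.03 Å long (0.89).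

Next I want to know where each bond passes its midpoint. For the carbon-carbon bond, C3-C4 is half changed at 50% of the stretch of the path in which the bonds change. For the old bond to hydrogen, C1-H1 is half changed at 55% of that stretch, and for the new one, C4-H1 is half changed at 55% of that stretch. On the sequence: the blind forecast that C3-C4 would change before C1-H1 along the path stays open: the calculation does not settle it. On the number of phases: the forecast that the path would run in two stages does not hold: the path has a single stage.

Where is the top? In the calculation, the transition state lies at 57% of the stretch of the path in which the bonds change. For the two bonds to H1, at the transition state, C1-H1 and C4-H1 are about equally far along. On the position of the top: the blind forecast that the transition state would be late does not hold: judged by how far the bond changes have come, the transition state is central.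

How high is it? The calculation gives a barrier of 90.5 kcal/mol in electronic energy above the minimum at the reactant end of the path at B3LYP-D3(BJ)/def2-SVP in the gas phase. The second level, on the same geometry, gives a barrier of 97.7 kcal/mol in electronic energy above the minimum at the reactant end of the path at ωB97M-V/def2-TZVP//B3LYP-D3(BJ)/def2-SVP in the gas phase. On the height: the blind forecast of 92.0 kcal/mol for the barrier in electronic energy above the minimum at the reactant end of the path at B3LYP-D3(BJ)/def2-SVP in the gas phase came out 1.5 kcal/mol too high, which counts as a hit.

One stop is left. I go to the product end of the stretch and look at methane and at its distance from C3. There, 99% into the stretch of the path in which the bonds change, the electronic energy at B3LYP-D3(BJ)/def2-SVP in the gas phase stands at 76.6 kcal/mol above the minimum at the reactant end of the path; C4-H1 is 1.10 Å long (bond order 0.91), C1-H1 is 2.00 Å long (0.06), C3-C4 is 2.70 Å long (0.05).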